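The phenoxy member is `C[C@@:9]1(Oc2ccccc2)[CH:7]=[CH:6][CH2:4]1>>C/[C:9](Oc1ccccc1)=[CH:7]\[CH:6]=[CH2:4]`, and the tert-butoxy member is `CC(C)(C)O[C@:9]1(C)[CH:7]=[CH:6][CH2:4]1>>CC(C)(C)O/[C:9](C)=[CH:7]/[CH:6]=[CH2:4]`. As drawn, from left to right, either reaction is an electrocyclic ring opening of a cyclobutene.

One thing differs between the two structures: the phenoxy member carries a phenoxy group on C9 where the tert-butoxy member carries a tert-butoxy group. In the phenoxy group the oxygen is bonded to a benzene ring; in the tert-butoxy group it is bonded to a carbon bearing three methyl groups. Each reactant has a ring of four carbons with one double bond. In both members, C9 is bonded to the oxygen of the varied group, to a methyl group, and to the ring atoms C7 and C4. C7 and C6 each bear one hydrogen and share the ring double bond; C4 is the ring methylene, bonded to C6 and C9. The bond changes are the same in both members: C9-C4 breaks and no new bond forms. C9-C7 rises to a double bond, C6-C4 rises to a double bond, and C7-C6 drops to a single bond. The varied group stands directly on a reacting atom: C9 is one end of the bond that breaks. Each product is an open-chain conjugated diene running C4, C6, C7, C9, with a methylene end at C4; C9, at the other end, bears the methyl group and the varied group.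

Both members' barriers are counted from the reactant at its lowest located minimum; one set of geometries, from B3LYP-D3(BJ)/def2-SVP, serves both levels; the barriers are told in electronic energy, in the gas phase; which barrier is the lower is said only for gaps over 1.0 kcal/mol.

The phenoxy member's barrier stands at 28.5 kcal/mol and the tert-butoxy member's at 24.9 kcal/mol at B3LYP/def2-SVP: the two lie 3.6 kcal/mol apart, and the tert-butoxy member has the lower barrier.

The phenoxy member comes to a barrier of 28.0 kcal/mol at B3LYP-D3(BJ)/def2-SVP, the tert-butoxy member to one of 24.6 kcal/mol; the tert-butoxy member's is the lower by 3.4 kcal/mol.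

The barriers move by -0.5 kcal/mol for the phenoxy member and by -0.3 kcal/mol for the tert-butoxy member between B3LYP/def2-SVP and B3LYP-D3(BJ)/def2-SVP; the gap between the two, counted as the tert-butoxy member's barrier less the phenoxy member's, changes from -3.6 kcal/mol to -3.4 kcal/mol, by 0.2 kcal/mol.

Over 177 counted pairs, made of 120 reactions of this class, the median size of a barrier's move is 0.7 kcal/mol, that of a gap's move 0.1 kcal/mol; 0.8 kcal/mol or less holds for eight of ten gaps; counted over the 113 pairs whose gap is called at B3LYP/def2-SVP: the same order at B3LYP-D3(BJ)/def2-SVP in 107, the other order in none, too close to call in 6; this pair is one of those counted.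

Should a further pair of this class come up, the gap at B3LYP/def2-SVP stands for the gap at B3LYP-D3(BJ)/def2-SVP, give or take 0.8 kcal/mol in eight cases of ten; a single barrier is another matter: its median move, 0.7 kcal/mol, is at least twice the gap's, 0.1 kcal/mol; these numbers leave aside how near either level comes to the truth.

Worked on this pair: a move of 0.2 kcal/mol, within the 0.8 kcal/mol that eight of ten keep; the tert-butoxy member has the lower barrier at B3LYP/def2-SVP and at B3LYP-D3(BJ)/def2-SVP alike: the order holds.

How often such an estimate holds was counted on some computed cases of the class; for further cases it may hold less often.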